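In `Cl[B-:5](Cl)([CH2:1][CH:9]=[CH2:4])[N+:6](C1CCC1)=[CH2:2]>>Cl[B:5](Cl)[N:6](C1CCC1)[CH2:2][CH2:4][CH:9]=[CH2:1]`, which bonds have to be made and which broken? C4-C2 has to form, and C1-B5 has to break.

The step drawn here, read from left to right, is a transfer of the allyl group from boron to the imine carbon within the adduct of an allylborane with an imine, over a ring of six, giving an aminoborane.

What sits at the reacting atoms of the reactant? B5 bears two chlorine atoms, the allyl carbon C1 and N6, and it carries the formal negative charge. N6 carries the formal positive charge; it bears B5, a four-membered carbon ring and a double bond to the methylene carbon C2. In the allyl group, the methylene carbon C1 is joined to the methine carbon C9, and C9 has a double bond to the terminal methylene carbon C4.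

Which other bonds change? C4-C9 drops to a single bond, C9-C1 rises to a double bond, and N6-C2 drops to a single bond.

What shape do the reacting atoms take at the saddle point? There B5, C1, C9, C4, C2 and N6 form a ring of six, in the chair shape.

What is new in the product? C2 now bears C4, and C1 is a terminal methylene carbon doubly bonded to C9. B5 bears the two chlorine atoms and N6, and the formal charges are gone.

Both barriers start from the reactant at its lowest located minimum; B3LYP-D3(BJ)/def2-SVP is the level of geometries, harmonic frequencies and energies alike; the gas is ideal, 1 atm, 298.15 K; in this class one molecule passes through the saddle point.

To the electronic barrier are added the changes in zero-point energy and thermal enthalpy and the entropy term, which is minus the temperature times the change in entropy.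

The correction of +1.5 kcal/mol carries this step's electronic barrier, 7.5 kcal/mol, to the barrier in free energy, 9.0 kcal/mol.

By itself the entropy term is +1.8 kcal/mol: on one molecule's way to the saddle point, translation and nearly all rotation stay as they were.

192 steps of the class are counted: their median correction is +1.6 kcal/mol, and four of five run from +1.0 kcal/mol to +2.4 kcal/mol; this step's correction lies inside that range.

On a further step of the class add 1.6 kcal/mol to the electronic barrier and keep a margin of 0.8 kcal/mol: that held in at least four of five counted steps.

Tried on this step: 7.5 kcal/mol and 1.6 kcal/mol add up to 9.1 kcal/mol; the calculation gives 9.0 kcal/mol: 0.1 kcal/mol off, inside the margin.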